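Look at the groups before anything else, class. In the reactant `C[C@@:4]12C(C3CC3)=[CH:1][C@@H:10]([N:7]=[N:3]1)[N:2]=[N:9]2`, a methyl group sits on the bridgehead C4, and a cyclopropyl group sits on the alkene carbon joined to C4. The other bridgehead, C10, carries a hydrogen, and so does its alkene neighbour C1. Three bridges of two atoms join C4 and C10: N3 and N7, N9 and N2, and the two alkene carbons.

Now you can see the whole step: `C[C@@:4]12C(C3CC3)=[CH:1][C@@H:10]([N:7]=[N:3]1)[N:2]=[N:9]2>>C[c:4]1c(C2CC2)[cH:1][cH:10][n:7][n:3]1.[N:2]#[N:9]`.

The step drawn here, read from left to right, is a retro-Diels-Alder loss of dinitrogen from the bicyclic adduct of an azine and an alkyne.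

Which bonds must go? Two bonds break, C4-N9 and N2-C10. That frees N2 and N9 as dinitrogen. The six remaining atoms make up the ring of `Cc1nnccc1C1CC1`.

What can you read from this alone? The forecaster thought the azo bridge a poor bonding partner and an excellent leaving unit. It expected the very strong triple bond to repay the loss of that bridge. It argued that the new ring should begin to pay back already at the transition state. The forecaster judged that neither the methyl nor the cyclopropyl group would change the picture much. The forecaster concluded that the barrier should be typical of a cycloreversion with a large driving force. The forecaster expected a strongly negative reaction energy, with the triple bond, the new ring and the release of the bicyclic frame each contributing heavily.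

So how high is the climb in the calculation? Unless something else is named, an energy here is an electronic energy at ωB97M-V/def2-TZVP on geometries from B3LYP-D3(BJ)/def2-SVP in the gas phase, and a barrier is counted from the reactant at its lowest located minimum. For this saddle point the calculation arrives at a barrier in electronic energy above the reactant at its lowest located minimum at ωB97M-V/def2-TZVP//B3LYP-D3(BJ)/def2-SVP in the gas phase that comes to 1.9 kcal/mol. On the climb itself, the blind forecast of 12.0 kcal/mol for the barrier in electronic energy above the reactant at its lowest located minimum at ωB97M-V/def2-TZVP//B3LYP-D3(BJ)/def2-SVP in the gas phase came out 10.1 kcal/mol too high.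

Keep the geometries and change the level: what happens? With the saddle point and the minima on both sides kept as optimised at B3LYP-D3(BJ)/def2-SVP, the barrier in electronic energy above the reactant at its lowest located minimum in the gas phase comes to 1.1 kcal/mol at B3LYP-D3(BJ)/def2-SVP, 1.0 kcal/mol at B3LYP/6-31G(d), 0.6 kcal/mol at B3LYP-D3(BJ)/def2-TZVP and 1.9 kcal/mol at ωB97M-V/def2-TZVP. Now compare two of these with the level that made the geometries. Set against B3LYP-D3(BJ)/def2-SVP, B3LYP/6-31G(d)//B3LYP-D3(BJ)/def2-SVP moves the barrier, counted from the reactant at its lowest located minimum, by 0.1 kcal/mol, which counts as about the same, both in electronic energy in the gas phase. Set against B3LYP-D3(BJ)/def2-SVP, B3LYP-D3(BJ)/def2-TZVP//B3LYP-D3(BJ)/def2-SVP moves the barrier, counted from the reactant at its lowest located minimum, by 0.5 kcal/mol, which counts as about the same, both in electronic energy in the gas phase.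

And what do the solvent models do to the barrier? Going from the gas phase to a conductor-like polarizable continuum model of acetonitrile at B3LYP-D3(BJ)/def2-SVP, in electronic energy, moves the barrier, counted from the reactant at its lowest located minimum, by 0.1 kcal/mol, which counts as about the same, and going from the gas phase to the SMD (solvation model based on density) continuum model of acetonitrile at B3LYP-D3(BJ)/def2-SVP, in electronic energy, moves the barrier, counted from the reactant at its lowest located minimum, by 0.2 kcal/mol, which counts as about the same. Turn to the second solvent. Going from the gas phase to a conductor-like polarizable continuum model of toluene at B3LYP-D3(BJ)/def2-SVP, in electronic energy, moves the barrier, counted from the reactant at its lowest located minimum, by 0.0 kcal/mol, which counts as about the same, and going from the gas phase to the SMD (solvation model based on density) continuum model of toluene at B3LYP-D3(BJ)/def2-SVP, in electronic energy, moves the barrier, counted from the reactant at its lowest located minimum, by 0.1 kcal/mol, which counts as about the same.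

Where does the step lead? The step ends on a reaction energy of -63.3 kcal/mol in electronic energy between the minima at the two ends of the path at ωB97M-V/def2-TZVP//B3LYP-D3(BJ)/def2-SVP in the gas phase. The same path also has a reaction energy of -62.4 kcal/mol in electronic energy between the minima at the two ends of the path at B3LYP-D3(BJ)/def2-SVP in the gas phase. The two sides show a reaction energy of -61.0 kcal/mol in electronic energy between the separate, relaxed molecules of the two sides at ωB97M-V/def2-TZVP//B3LYP-D3(BJ)/def2-SVP in the gas phase. The blind forecast of -62.0 kcal/mol for the reaction energy in electronic energy between the separate, relaxed molecules of the two sides at ωB97M-V/def2-TZVP//B3LYP-D3(BJ)/def2-SVP in the gas phase came out 1.0 kcal/mol too low, which counts as a hit.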